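The step under discussion is `COC(=O)O[C:6](=[CH2:9])[CH2:3][O:2][C:4](C)=[S:1]>>COC(=O)O[C:6]([CH2:9][S:1][C:4](C)=[O:2])=[CH2:3]`. As drawn, the reactant has a methyl group on C4, the carbon that carries the double bond to S1 and the single bond to O2. O2 is bonded to the methylene carbon C3, and C3 is bonded to C6. C6 bears the carbonate group and is joined by a double bond to the terminal methylene carbon C9.

The step drawn here, read from left to right, is a concerted [3,3] rearrangement of an O-allylic thiono compound to the S-allylic thiolo compound.

S1-C9 forms and O2-C3 breaks in the same step. C4-O2 rises to a double bond, and S1-C4 drops to a single bond. C3-C6 rises to a double bond, and C6-C9 drops to a single bond. At the transition state the reacting atoms form a ring of six atoms in a chair shape.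

The forecaster reasoned that the weak pi bond of the thiocarbonyl group would give way to the much stronger pi bond of a carbonyl group. The forecaster judged that this gain should outweigh the trade of a carbon-oxygen single bond for a weaker sulfur-carbon one, so that the step should run downhill. The forecaster reasoned that a soft sulfur terminus and an easily loosened allylic carbon-oxygen bond should make this shift easier than an all-carbon or oxygen-only one. The carbonate oxygen on C6 was thought to stabilise the transition state mildly.

Both questions need a common scale. Barriers are counted from the reactant at its lowest located minimum; unless something else is named they are given in electronic energy, in the gas phase, at ωB97M-V/def2-TZVP//B3LYP-D3(BJ)/def2-SVP.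

The climb to the saddle point comes out as a barrier of 36.3 kcal/mol in electronic energy above the reactant at its lowest located minimum at ωB97M-V/def2-TZVP//B3LYP-D3(BJ)/def2-SVP in the gas phase. The blind forecast of 24.0 kcal/mol for the barrier in electronic energy above the reactant at its lowest located minimum at ωB97M-V/def2-TZVP//B3LYP-D3(BJ)/def2-SVP in the gas phase lies 12.3 kcal/mol under the calculated value.

This figure is a bare electronic energy, and other kinds of energy can be quoted for the same saddle point. Zero-point energy is the vibrational energy that a molecule keeps even in its lowest vibrational state. With that term in place, the calculation arrives at a barrier of 34.4 kcal/mol in electronic energy with zero-point energy above the reactant at its lowest located minimum at ωB97M-V/def2-TZVP//B3LYP-D3(BJ)/def2-SVP in the gas phase. Enthalpy comes next, with a barrier of 34.3 kcal/mol in enthalpy above the reactant at its lowest located minimum at ωB97M-V/def2-TZVP//B3LYP-D3(BJ)/def2-SVP in the gas phase. The harmonic free energy brings a barrier of 34.8 kcal/mol in free energy (harmonic, 1 atm) above the reactant at its lowest located minimum at ωB97M-V/def2-TZVP//B3LYP-D3(BJ)/def2-SVP in the gas phase. The treatment of low modes after Grimme brings a barrier of 34.7 kcal/mol in free energy (low modes after Grimme, 1 atm) above the reactant at its lowest located minimum at ωB97M-V/def2-TZVP//B3LYP-D3(BJ)/def2-SVP in the gas phase. The other standard state brings a barrier of 34.8 kcal/mol in free energy (harmonic, 1 M) above the reactant at its lowest located minimum at ωB97M-V/def2-TZVP//B3LYP-D3(BJ)/def2-SVP in the gas phase and a barrier of 34.7 kcal/mol in free energy (low modes after Grimme, 1 M) above the reactant at its lowest located minimum at ωB97M-V/def2-TZVP//B3LYP-D3(BJ)/def2-SVP in the gas phase. Going from electronic energy to free energy (low modes after Grimme, 1 M) at B3LYP-D3(BJ)/def2-SVP in the gas phase lowers the barrier, counted from the reactant at its lowest located minimum, by 1.6 kcal/mol.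

The starting point of the count is a separate matter. The minimum at the reactant end of the path is a zero of its own, and from there the calculation shows a barrier of 35.8 kcal/mol in electronic energy above the minimum at the reactant end of the path at ωB97M-V/def2-TZVP//B3LYP-D3(BJ)/def2-SVP in the gas phase.

What remains is where the step leads. The path ends at a reaction energy of -13.8 kcal/mol in electronic energy between the minima at the two ends of the path at ωB97M-V/def2-TZVP//B3LYP-D3(BJ)/def2-SVP in the gas phase. The step also has a reaction energy of -12.9 kcal/mol in electronic energy between the minima at the two ends of the path at B3LYP-D3(BJ)/def2-SVP in the gas phase. The separate molecules have a reaction energy of -15.3 kcal/mol in electronic energy between the separate, relaxed molecules of the two sides at ωB97M-V/def2-TZVP//B3LYP-D3(BJ)/def2-SVP in the gas phase. The blind forecast of -17.0 kcal/mol for the reaction energy in electronic energy between the separate, relaxed molecules of the two sides at ωB97M-V/def2-TZVP//B3LYP-D3(BJ)/def2-SVP in the gas phase lies 1.7 kcal/mol under the calculated value and counts as a hit.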